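`N#C[C:4]#[N+:2][O-:1].CC/[CH:6]=[CH:5]/C=O`

Let us start with the bonds. C4-C6 forms and O1-C5 forms, and those two are all that is made; nothing is cut outright. On the board we have `N#C[C:4]#[N+:2][O-:1]`, with a cyano group on C4 and the oxide oxygen O1 at the other end of the three-atom unit, and `CC/[CH:6]=[CH:5]/C=O`, where C6 carries the ethyl group and C5 carries the aldehyde group. In the drawn product `CC[C@@H:6]1[C:4](C#N)=[N:2][O:1][C@H:5]1C=O` C4-N2 drops to a double bond and C6-C5 drops to a single bond. C4 is joined to N2 and N2 to O1, so once the two ends have found C6 and C5 a ring closes. At the saddle point the reacting atoms form a ring of five atoms, O1, N2, C4, C6 and C5, and the aldehyde's carbonyl group is s-cis to the reacting C6-C5 double bond.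

Now we need a convention for the energies: the level is B3LYP-D3(BJ)/def2-SVP in the gas phase and the energies are given in electronic energy, unless something else is named; a barrier is counted from the separated molecules. That level is also the one at which the saddle point and the minima on both sides were optimised; every other level we write down is a single point on those geometries.

What do we want to know? How high is the barrier at the geometry's own level? What does each of the two other levels make of the same saddle point and minima? And how does the reaction energy come out at each of them?

We take the barriers to begin with: with the saddle point and the minima on both sides kept as optimised at B3LYP-D3(BJ)/def2-SVP, the barrier in electronic energy above the separated molecules in the gas phase comes to 9.5 kcal/mol at B3LYP-D3(BJ)/def2-SVP, 14.3 kcal/mol at B3LYP/6-31G(d) and 15.7 kcal/mol at ωB97X-D/def2-TZVP.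

Next we turn to the other side of the step. At the geometry's own level the calculation finds a reaction energy of -36.7 kcal/mol in electronic energy between the separate, relaxed molecules of the two sides at B3LYP-D3(BJ)/def2-SVP in the gas phase. The second level on our board yields a reaction energy of -33.8 kcal/mol in electronic energy between the separate, relaxed molecules of the two sides at B3LYP/6-31G(d)//B3LYP-D3(BJ)/def2-SVP in the gas phase. For the third we write a reaction energy of -41.7 kcal/mol in electronic energy between the separate, relaxed molecules of the two sides at ωB97X-D/def2-TZVP//B3LYP-D3(BJ)/def2-SVP in the gas phase.

Finally we set each barrier against that of the geometry's own level, in the same order. To take the one pair, going from B3LYP-D3(BJ)/def2-SVP to B3LYP/6-31G(d)//B3LYP-D3(BJ)/def2-SVP, in electronic energy in the gas phase, raises the barrier, counted from the separated molecules, by 4.8 kcal/mol. As for the other pair, going from B3LYP-D3(BJ)/def2-SVP to ωB97X-D/def2-TZVP//B3LYP-D3(BJ)/def2-SVP, in electronic energy in the gas phase, raises the barrier, counted from the separated molecules, by 6.2 kcal/mol.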